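In `COC(OC)[C:1]1=[CH:6][CH:3]=[CH:5][CH2:9][S:2]1>>COC(OC)[C:1](/[CH:6]=[CH:3]\[CH:5]=[CH2:9])=[S:2]`, the sulfur S2 of the left-hand ring has two neighbours: C9, a methylene carbon with no group on it, and C1, which bears a carbon with two methoxy groups. The ring as drawn has six atoms, S2, C1, C6, C3, C5 and C9, and it holds two drawn double bonds, C1-C6 and C3-C5.

Which bonds must change? S2-C9 breaks. S2-C1 rises to a double bond, C9-C5 rises to a double bond and C3-C6 rises to a double bond. C5-C3 drops to a single bond and C6-C1 drops to a single bond. The methoxy-bearing carbon stays on C1 throughout, and in the open chain it stands next to the new thiocarbonyl group.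

The step drawn here, read from left to right, is a six-electron ring opening of a 2H-thiopyran, in which the bond from sulfur to the saturated ring carbon breaks, to an open-chain thiocarbonyl compound with a cis middle double bond.

How high is the saddle point of this step, and how far does that number differ from level to level? The saddle point and the minima on both sides were optimised at B3LYP-D3(BJ)/def2-SVP, and every other level below is a single point on those geometries. The level is B3LYP-D3(BJ)/def2-SVP in the gas phase, the energies are given in electronic energy and a barrier is counted from the reactant at its lowest located minimum, unless something else is named.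

The calculation gives the ring opening a 27.5 kcal/mol barrier at B3LYP-D3(BJ)/def2-SVP in the gas phase, in electronic energy, above the reactant at its lowest located minimum. The first single point brings a 27.7 kcal/mol barrier at B3LYP/6-31G(d)//B3LYP-D3(BJ)/def2-SVP in the gas phase, in electronic energy, above the reactant at its lowest located minimum. The next one brings a 32.0 kcal/mol barrier at PBE0-D3(BJ)/def2-SVP//B3LYP-D3(BJ)/def2-SVP in the gas phase, in electronic energy, above the reactant at its lowest located minimum. A pair of single points comes next, the first with a 33.8 kcal/mol barrier at M06-2X/6-31G(d)//B3LYP-D3(BJ)/def2-SVP in the gas phase, in electronic energy, above the reactant at its lowest located minimum and the second with a 32.9 kcal/mol barrier at M06-2X/6-311+G(d,p)//B3LYP-D3(BJ)/def2-SVP in the gas phase, in electronic energy, above the reactant at its lowest located minimum. The last of the series has a 32.6 kcal/mol barrier at ωB97X-D/6-311+G(d,p)//B3LYP-D3(BJ)/def2-SVP in the gas phase, in electronic energy, above the reactant at its lowest located minimum.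

Where does the open chain end up, set against the ring? For the geometry's own level the answer is a reaction energy of 15.9 kcal/mol at B3LYP-D3(BJ)/def2-SVP in the gas phase, in electronic energy, between the reactant and the product, each at its lowest located minimum. The first single point has a reaction energy of 13.5 kcal/mol at B3LYP/6-31G(d)//B3LYP-D3(BJ)/def2-SVP in the gas phase, in electronic energy, between the reactant and the product, each at its lowest located minimum. The next one has a reaction energy of 21.4 kcal/mol at PBE0-D3(BJ)/def2-SVP//B3LYP-D3(BJ)/def2-SVP in the gas phase, in electronic energy, between the reactant and the product, each at its lowest located minimum. The pair that comes next has a reaction energy of 21.5 kcal/mol at M06-2X/6-31G(d)//B3LYP-D3(BJ)/def2-SVP in the gas phase, in electronic energy, between the reactant and the product, each at its lowest located minimum. Its second member has a reaction energy of 20.5 kcal/mol at M06-2X/6-311+G(d,p)//B3LYP-D3(BJ)/def2-SVP in the gas phase, in electronic energy, between the reactant and the product, each at its lowest located minimum. The series closes with a reaction energy of 19.2 kcal/mol at ωB97X-D/6-311+G(d,p)//B3LYP-D3(BJ)/def2-SVP in the gas phase, in electronic energy, between the reactant and the product, each at its lowest located minimum.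

What separates each barrier from the one at the geometry's own level? Taking the levels in the same order, set against B3LYP-D3(BJ)/def2-SVP, B3LYP/6-31G(d)//B3LYP-D3(BJ)/def2-SVP moves the barrier, counted from the reactant at its lowest located minimum, by 0.2 kcal/mol: the two values count as about the same; both barriers are in electronic energy in the gas phase. Next in the series, set against B3LYP-D3(BJ)/def2-SVP, PBE0-D3(BJ)/def2-SVP//B3LYP-D3(BJ)/def2-SVP raises the barrier, counted from the reactant at its lowest located minimum, by 4.5 kcal/mol; both barriers are in electronic energy in the gas phase. For the first of the pair, set against B3LYP-D3(BJ)/def2-SVP, M06-2X/6-31G(d)//B3LYP-D3(BJ)/def2-SVP raises the barrier, counted from the reactant at its lowest located minimum, by 6.3 kcal/mol; both barriers are in electronic energy in the gas phase. For its second member, set against B3LYP-D3(BJ)/def2-SVP, M06-2X/6-311+G(d,p)//B3LYP-D3(BJ)/def2-SVP raises the barrier, counted from the reactant at its lowest located minimum, by 5.4 kcal/mol; both barriers are in electronic energy in the gas phase. At the end of the series, set against B3LYP-D3(BJ)/def2-SVP, ωB97X-D/6-311+G(d,p)//B3LYP-D3(BJ)/def2-SVP raises the barrier, counted from the reactant at its lowest located minimum, by 5.1 kcal/mol; both barriers are in electronic energy in the gas phase.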